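`C/[N:5]=[CH:4]/[O:6][C:2](=O)c1ccco1`

The bond to be made is N5-C2 and the bond to be broken is O6-C2, in the step `C/[N:5]=[CH:4]/[O:6][C:2](=O)c1ccco1>>C[N:5]([CH:4]=[O:6])[C:2](=O)c1ccco1`. As drawn, from left to right, this step is a Mumm rearrangement. The reactant has an open-chain unit in which a methyl group stands on N5, N5 is doubly bonded to C4, and C4 carries one hydrogen and a single bond to O6. O6 is bonded in turn to the carbonyl carbon C2, which bears the furan ring at the ring carbon next to the ring oxygen. The four atoms N5, C4, O6 and C2 form a chain, with N5 and C2 at its two ends. The product is an imide, in which N5 carries three carbon substituents: the methyl group, C4 and C2. Both C4 and C2 are carbonyl carbons here. C2 passes from O6 to N5. C4-O6 rises to a double bond, and C4-N5 drops to a single bond. O6 is now the oxygen of a formyl group, bonded to C4 alone, and the chain of labelled atoms runs C2, N5, C4, O6, with O6 at its end. Electronic energies in the gas phase are used throughout; both levels are run on one set of geometries, from B3LYP-D3(BJ)/def2-SVP; by reaction energy is meant the difference between the reactant and the product, each at its lowest located minimum. This step's reaction energy is -21.5 kcal/mol at B3LYP-D3(BJ)/def2-SVP and -19.8 kcal/mol at B3LYP-D3(BJ)/def2-TZVP, a shift of +1.7 kcal/mol. Over 147 counted steps of this class, the median shift is +2.1 kcal/mol, with eight of ten between +1.2 kcal/mol and +2.8 kcal/mol; this step is among those counted and lies inside that span. As to a further step of the class, add 2.1 kcal/mol to the value at B3LYP-D3(BJ)/def2-SVP, and the result estimates its reaction energy at B3LYP-D3(BJ)/def2-TZVP, give or take 0.9 kcal/mol (how far the span above reaches from its median); such a margin covers the move from one level to the other and says nothing of the error left at the second. This step by the rule: -21.5 kcal/mol plus 2.1 kcal/mol comes to -19.4 kcal/mol; the calculation at B3LYP-D3(BJ)/def2-TZVP has -19.8 kcal/mol, 0.4 kcal/mol away, inside the margin.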